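What stands on the reacting atoms as drawn? A trimethylsilyl group and a carbonyl oxygen share one carbon in `CC(=O)OC[C:6](=[O:5])[Si:1](C)(C)C`: C6 is the carbonyl carbon, O5 its oxygen, and Si1 the silicon bonded directly to C6. The remaining neighbour of C6 is a methylene carbon, and that methylene carries the oxygen of an acetate ester group.

Which reaction connects this molecule to its product? The reaction as drawn is `CC(=O)OC[C:6](=[O:5])[Si:1](C)(C)C>>CC(=O)OC[C:6][O:5][Si:1](C)(C)C`.

As drawn, from left to right, this step is a 1,2-shift of silicon from carbon to oxygen in an acylsilane.

How are the reacting atoms bonded at the start? Si1 has four single bonds: three to methyl carbons and one to C6. O5 has one neighbour, C6, through a double bond. C6 has three neighbours and bears no hydrogen. The molecule has no ring and no formal charge. It holds two carbonyl groups, the one at C6 and the one of the ester, and the methylene lies between C6 and the ester oxygen.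

Which bonds change? Si1-O5 forms between the silicon and the carbonyl oxygen. Si1-C6 breaks. C6-O5 drops to a single bond. The three methyl groups stay on Si1, and the methylene stays on C6. The ester group is drawn alike on both sides of the arrow. The atoms are the same on both sides, so reactant and product are isomers.

What is new in the product? In `CC(=O)OC[C:6][O:5][Si:1](C)(C)C`, O5 bears two single bonds, one to C6 and one to Si1. C6 is a carbene carbon as drawn, with two neighbours, the methylene and O5.

The geometries come from B3LYP-D3(BJ)/def2-SVP; the barriers, electronic energies in the gas phase, count from the reactant at its lowest located minimum.

The barrier of this step: 35.0 kcal/mol at B3LYP/def2-SVP; 37.4 kcal/mol at B3LYP-D3(BJ)/def2-SVP; the move, +2.4 kcal/mol.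

In its class, 43 steps computed alike, the same change comes to +1.4 kcal/mol in the median and to between +0.5 kcal/mol and +2.1 kcal/mol in eight of ten: this step lies over the upper end of that span.

A next step of this class computed alike: its barrier at B3LYP/def2-SVP plus the class's median, give or take 0.9 kcal/mol, is what to expect at B3LYP-D3(BJ)/def2-SVP: it held in eight of ten or more of these steps.

For this step the sum is 36.4 kcal/mol and the barrier at B3LYP-D3(BJ)/def2-SVP 37.4 kcal/mol: 1.0 kcal/mol apart, outside the allowance; without the median added the miss is 2.4 kcal/mol; this step is one of the 43 steps counted.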